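Two groups sit on or next to the reacting atoms in `COC(=O)C[C:4](=[CH2:5])[CH-:2][N+:3]#[C:9]C`: a methyl group on C9, and on C4 a methylene group that carries the methyl ester. The other side of the step is `COC(=O)C[C:4]1=[CH:2][N:3]=[C:9](C)[CH2:5]1`. As drawn, from left to right, this step is a 1,5-electrocyclisation of a C-vinyl nitrile ylide.

The left-hand molecule is an open chain. C9 is triple-bonded to N3, which bears a positive formal charge. N3 is joined by a single bond to C2, a carbon with one hydrogen and a negative formal charge. C2 is joined to C4, and C4 holds a double bond to C5, a terminal carbon with two hydrogens.

The right-hand molecule carries no formal charges and is a five-membered ring of four carbons and one nitrogen. The new bond is C9-C5, and no bond is lost outright. C4-C5 drops to a single bond, and C2-C4 rises to a double bond. C9-N3 is a double bond on the product side. C5 is now a ring methylene between C9 and C4, and the ester group stands outside the ring on its methylene arm.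

One set of geometries, optimised at B3LYP-D3(BJ)/def2-SVP, serves both levels; each reaction energy is taken between the reactant and the product, each at its lowest located minimum; electronic energies in the gas phase are used throughout. The reaction energy of this step is -46.4 kcal/mol at M06-2X/def2-TZVP, -50.2 kcal/mol at ωB97M-V/def2-TZVP: a shift of -3.8 kcal/mol. Among the 99 steps counted for this class, the shift has its median at -3.9 kcal/mol; -4.2 kcal/mol to -3.2 kcal/mol holds eight of ten; this step is among those counted and lies inside that span. Given a further step of the class, the estimate of the reaction energy at ωB97M-V/def2-TZVP is the value at M06-2X/def2-TZVP less 3.9 kcal/mol, allowing 0.7 kcal/mol (how far the span above reaches from its median); that margin is on the change of level alone. Applied to this step, the rule turns -46.4 kcal/mol into -50.3 kcal/mol (less 3.9 kcal/mol), where ωB97M-V/def2-TZVP gives -50.2 kcal/mol, a gap of 0.1 kcal/mol, inside the margin.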